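A: Here is the step as drawn: `CCC[C:8](=[O:2])/[CH:5]=[C:3](/C)[O:7][CH:1]=O>>CCC/[C:8]([O:2][CH:1]=O)=[CH:5]/[C:3](C)=[O:7]`. On the left, C8 bears a propyl group and a double bond to O2, and C3 bears a methyl group and the oxygen O7.

B: What sits on O7?

A: The formyl carbon C1, with its hydrogen and its own double-bonded oxygen. C5 carries one hydrogen and links C8 to C3, with a double bond to C3.

B: And on the right?

A: C1 now sits on O2. C8 keeps the propyl group and is joined to C5 by the double bond. C3 keeps the methyl group and is a carbonyl carbon, with O7 double-bonded to it.

B: Do the propyl and methyl groups take part?

A: They stay on C8 and C3, and no bond to them stands among those that change. The formyl oxygen also stays double-bonded to C1 on both sides.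

B: Then which bonds must change?

A: O2-C1 forms and O7-C1 breaks. C8-C5 rises to a double bond and C3-O7 rises to a double bond, while O2-C8 drops to a single bond and C5-C3 drops to a single bond.

B: What class of step is that?

A: The step drawn here, read from left to right, is a 1,5-shift of an acyl group between the two oxygens of an enol ester of a 1,3-dicarbonyl compound.

B: What would one expect from the structures alone?

A: The forecaster reasoned that the two ends differ only in whether a propyl or a methyl group sits on the carbonyl side. It expected them to be close in energy. The forecaster expected a transition state almost midway, with the forming and breaking carbon-oxygen bonds of similar length. It expected neither bond to lead, and it expected the two to change together.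

B: One saddle point, or an intermediate on the way?

A: The forecaster argued that the carbonyl oxygen on the small formyl carbon could carry the negative character as the new bond forms and the old one leaves. It reasoned that a charged intermediate would find no solvent to stabilize it, so it expected a single concerted stage through one tetrahedral-like saddle point.

B: And the height of that saddle point?

A: The forecaster judged that a neutral intramolecular acyl transfer should cost more than a conformational change and less than a bond homolysis.

B: Good. In what terms do the numbers come?

A: For everything from here on, energies are given in electronic energy at B3LYP-D3(BJ)/def2-SVP in the gas phase, unless something else is named, and a barrier is counted from the minimum at the reactant end of the path. Bond orders are Wiberg bond orders in the IAO basis.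

B: Then take the atoms around C1, with O2 and O7. Where do they stand on the way up?

A: 24% into the stretch of the path in which the bonds change, the electronic energy at B3LYP-D3(BJ)/def2-SVP in the gas phase stands at 4.2 kcal/mol above the minimum at the reactant end of the path; O2-C1 is 2.09 Å long (bond order 0.17), O7-C1 is 1.43 Å long (0.88).

B: Next, the top of the path. Where does it lie?

A: The transition state lies at 53% of the stretch of the path in which the bonds change. The blind forecast that the transition state would be central holds: judged by how far the bond changes have come, the transition state is central.

B: How high is it?

A: The calculation gives a barrier of 10.4 kcal/mol in electronic energy above the minimum at the reactant end of the path at B3LYP-D3(BJ)/def2-SVP in the gas phase. Beside it stands a barrier of 11.7 kcal/mol in electronic energy above the minimum at the reactant end of the path at ωB97M-V/def2-TZVP//B3LYP-D3(BJ)/def2-SVP in the gas phase. The blind forecast of 25.0 kcal/mol for the barrier in electronic energy above the minimum at the reactant end of the path at B3LYP-D3(BJ)/def2-SVP in the gas phase was 14.6 kcal/mol too high.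

B: What about the sequence of the two bonds at C1?

A: O2-C1 reaches half of its change at 51% of the stretch of the path in which the bonds change. O7-C1 reaches half of its change at 54% of that stretch. Concerning the sequence, the blind forecast that the two bonds would change together along the path is left without a verdict here.

B: And the number of stages?

A: The forecast that the path would run in one stage holds: the path has a single stage.

B: Now the stretch beyond the saddle point. Where do O2, C1 and O7 stand there?

A: 98% into the stretch of the path in which the bonds change, the electronic energy at B3LYP-D3(BJ)/def2-SVP in the gas phase stands at 2.2 kcal/mol above the minimum at the reactant end of the path; O2-C1 is 1.40 Å long (bond order 0.94), O7-C1 is 2.30 Å long (0.09). For the step as a whole, the calculation finds a reaction energy of 0.8 kcal/mol in electronic energy between the minima at the two ends of the path at B3LYP-D3(BJ)/def2-SVP in the gas phase.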